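Which end of this azide bonds to which end of this alkene, and how high is the barrier each way?

Let us start with what you can read off the drawings, before any calculation. Here is the azide, with its atoms labelled: `Fc1c(F)c(F)c([N:6]=[N+:8]=[N-:2])c(F)c1F`. Its chain of three nitrogens runs N6, N8, N2. N6 carries the pentafluorophenyl ring, N8 in the middle has a formal positive charge, and N2 at the far end has a formal negative charge and bears no group at all. Now the alkene: `C[C:1](C)=[CH2:7]`. Its double bond joins C1, which bears two methyl groups, to C7, a methylene end with two hydrogens. So each partner has one end with substituents and one end without them.

The two ends of the azide chain have to bond to the two ends of the alkene, and there are two ways to pair them. On the path named substituted carbon at terminal nitrogen, N6-C7 forms and N2-C1 forms, and the product is `C[C:1]1(C)[CH2:7][N:6](c2c(F)c(F)c(F)c(F)c2F)[N:8]=[N:2]1`. On the path named substituted carbon at substituted nitrogen, N6-C1 forms and N2-C7 forms, and the product is `C[C:1]1(C)[CH2:7][N:2]=[N:8][N:6]1c1c(F)c(F)c(F)c(F)c1F`. Both products have a ring of five atoms, and you can trace each one. In the former, C1 is joined to N2 and the aryl nitrogen N6 is joined to C7. In the latter, C1 is joined directly to the aryl nitrogen N6. On either path, C1-C7 drops to a single bond and N6-N8 drops to a single bond. Two bonds form on each path, so the two paths differ in the pairing of the atoms.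

What could one say from the structures alone? A forecaster tried exactly that. The forecaster reasoned that the pentafluorophenyl ring would make the azide the electrophile and the alkene the nucleophile. It reasoned that the filled orbital of the alkene would be largest on C7, since the methyl groups would push electron density toward that end. The forecaster expected the empty orbital of the azide to be concentrated on N2. It reasoned that C1 would carry positive character as the bonds formed, and that its methyl groups and the lone pair on N6 would stabilize it. Matching the ends that way should join C7 to N2 and C1 to N6. The forecaster expected that the substituted carbon at substituted nitrogen path would have the lower barrier. The forecaster judged that the methyl groups on C1 and the ring on N6 would work against that path and would keep the gap between the two barriers in check.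

Energies are given in electronic energy at ωB97M-V/def2-TZVP//B3LYP-D3(BJ)/def2-SVP in the gas phase, unless something else is named, and a barrier is counted from the separated molecules. On the order of the two barriers, the blind forecast that the substituted carbon at substituted nitrogen path would have the lower barrier holds: the barrier in electronic energy above the separated molecules at ωB97M-V/def2-TZVP//B3LYP-D3(BJ)/def2-SVP in the gas phase on the substituted carbon at terminal nitrogen path, 19.2 kcal/mol, is higher than that on the substituted carbon at substituted nitrogen path, 17.5 kcal/mol. In the calculation, the barrier in electronic energy above the separated molecules at ωB97M-V/def2-TZVP//B3LYP-D3(BJ)/def2-SVP in the gas phase of the substituted carbon at terminal nitrogen path lies 1.7 kcal/mol above that of the substituted carbon at substituted nitrogen path, and the substituted carbon at substituted nitrogen path is favoured over the substituted carbon at terminal nitrogen path, of the paths computed. The blind forecast of 2.5 kcal/mol for the gap by which the substituted carbon at substituted nitrogen path would lie below the other, both barriers taken in electronic energy above the separated molecules at ωB97M-V/def2-TZVP//B3LYP-D3(BJ)/def2-SVP in the gas phase, came out 0.8 kcal/mol too large, which counts as a hit.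

Turning to the two products, the calculation finds that the reaction energy in electronic energy between the separate, relaxed molecules of the two sides at ωB97M-V/def2-TZVP//B3LYP-D3(BJ)/def2-SVP in the gas phase on the substituted carbon at substituted nitrogen path, -32.2 kcal/mol, and that on the substituted carbon at terminal nitrogen path, -31.6 kcal/mol, are about the same.

Next, how far along is each transition state? On each path the reacting atoms form a ring of five atoms there. The bond orders are of Wiberg's kind, in the IAO basis, at B3LYP-D3(BJ)/def2-SVP. The transition state is early in both paths. Start with the path that joins N2 to C1. N6-C7 has covered 32% of the way to its product bond order at the transition state of the substituted carbon at terminal nitrogen path, and N2-C1 has covered 36% of the way to its product bond order. Now take the path that joins N2 to C7. N6-C1 has covered 28% of the way to its product bond order at the transition state of the substituted carbon at substituted nitrogen path, and N2-C7 has covered 43% of the way to its product bond order. At the transition state of the substituted carbon at substituted nitrogen path, N2-C7 is further along than N6-C1.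

Now set the two structures side by side. The mean share of their change in bond order that the two forming bonds have made at the transition state of the substituted carbon at substituted nitrogen path, 35%, and that at the transition state of the substituted carbon at terminal nitrogen path, 34%, are about the same. And how evenly do the two forming bonds move on each path? The synchronicity at the transition state of the substituted carbon at substituted nitrogen path, 0.78, is smaller than that at the transition state of the substituted carbon at terminal nitrogen path, 0.93.

One more comparison remains for you to hold against the gap above. In the calculation, the barrier in electronic energy above the separated molecules at B3LYP-D3(BJ)/def2-SVP in the gas phase on the substituted carbon at terminal nitrogen path, 12.8 kcal/mol, is higher than that on the substituted carbon at substituted nitrogen path, 10.6 kcal/mol.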